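`N/[N:6]=[CH:3]\N.[H]/N=[CH:4]\[NH2:8]`

In the first reactant, N6 bears an amino group and is double-bonded to C3, which bears an amino group of its own. In the second, C4 bears an imino group and the amino nitrogen N8. The reaction as drawn is `N/[N:6]=[CH:3]\N.[H]/N=[CH:4]\[NH2:8]>>[H]/N=[CH:4]\[N:6](N)[CH:3](N)[NH2:8]`. Two bonds form, C3-N8 and N6-C4, and N8-C4 breaks, while the double bond between C3 and N6 drops to a single bond. The amino nitrogen N8 thus passes from C4 to C3, and N6 becomes bonded to both carbons. At the transition state the reacting atoms form a ring of four atoms.

From the structures one would expect the attack of N6 on C4 to lead the way. The forecaster reasoned that the amino group beside N6 would raise its electron density and that the imine nitrogen would activate C4. N6-C4 should therefore change before N8-C4. Once N6-C4 had largely formed, the cleavage of N8-C4 and the formation of C3-N8 should occur together in the descent from the transition state. The forecaster concluded that the path would run in two stages, with the amino group sliding from C4 to C3 in the second. The forecaster judged that the transition state would be central, with the transfer of the amino group expected to trail N6-C4. The forecaster pictured a concerted four-center process and reasoned that the amino and imino groups on both carbons would soften its cost by delocalizing the developing charges.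

For the calculation, energies are given in electronic energy at B3LYP-D3(BJ)/def2-SVP in the gas phase, unless something else is named, and a barrier is counted from the complex of the two partners. Likewise, by bond order is meant the Wiberg bond order in the IAO basis, by charge the IAO charge.

Where on the path does the transition state lie? The transition state comes at 40% of the stretch of the path in which the bonds change. The blind forecast that the transition state would be central holds: judged by how far the bond changes have come, the transition state is central. In the computed path, the bonds to watch are C3-N8, N6-C4 and N8-C4: 40% into the stretch of the path in which the bonds change, the electronic energy at B3LYP-D3(BJ)/def2-SVP in the gas phase stands at 59.6 kcal/mol above the complex of the two partners; C3-N8 is 1.82 Å long (bond order 0.53), N6-C4 is 1.69 Å long (0.64), N8-C4 is 1.56 Å long (0.81). The climb comes out as a barrier in electronic energy above the complex of the two partners at B3LYP-D3(BJ)/def2-SVP in the gas phase that comes to 59.6 kcal/mol. Beside it stands a barrier in electronic energy above the complex of the two partners at ωB97M-V/def2-TZVP//B3LYP-D3(BJ)/def2-SVP in the gas phase that comes to 58.4 kcal/mol. On the height of this climb, the blind forecast of 32.0 kcal/mol for the barrier in electronic energy above the complex of the two partners at B3LYP-D3(BJ)/def2-SVP in the gas phase was 27.6 kcal/mol too low.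

Do N6-C4 and N8-C4 change together or one after the other? The blind forecast that N6-C4 would change before N8-C4 along the path holds: along the path N6-C4 changes before N8-C4. N6-C4 reaches half of its change at 36% of the stretch of the path in which the bonds change, and N8-C4 reaches half of its change at 52% of that stretch. N6-C4 is further along than N8-C4 at the transition state. As for the shape of the path, the blind forecast that the path would run in two stages does not hold: the path has a single stage.

Now the atoms N8 and C4 are the ones to look at: 100% into the stretch of the path in which the bonds change, the electronic energy at B3LYP-D3(BJ)/def2-SVP in the gas phase stands at 19.5 kcal/mol above the complex of the two partners; C3-N8 is 1.45 Å long (bond order 1.02), N6-C4 is 1.43 Å long (1.01), N8-C4 is 2.45 Å long (0.04). The point at 100% of that stretch is not the path's end: its energy stands 16.1 kcal/mol above the minimum at the product end of the path. The calculation finds a reaction energy in electronic energy between the minima at the two ends of the path at B3LYP-D3(BJ)/def2-SVP in the gas phase that comes to 3.4 kcal/mol.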